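Take the drawing first, and look at what sits on the reacting atoms: `O=[C:9]=[C:8](F)F.C[C:7]#[C:6]C(F)(F)F>>C[C:7]1=[C:6](C(F)(F)F)[C:8](F)(F)[C:9]1=O`. Partner A is `O=[C:9]=[C:8](F)F`, which bears C8 and C9, and partner B is `C[C:7]#[C:6]C(F)(F)F`, which bears C6 and C7. On partner A, C8 carries two fluorines and C9 carries the carbonyl oxygen. On partner B, C7 carries a methyl group and C6 carries the trifluoromethyl group. As drawn, from left to right, this step is a [2+2] cycloaddition of a ketene with an alkyne to a cyclobutenone.

What has to change, then? Two bonds form, C8-C6 and C9-C7. C8-C9 drops to a single bond, and C7-C6 goes from the triple bond of partner B to the double bond of the ring. Count the atoms of the product and you find a ring of four carbons, with the carbonyl group kept on it.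

That leaves you with some open questions. Do the two new bonds grow at one pace? Which partner gives electrons to the other? What does it cost to bend each one into shape? And how high is the climb?

Go to the saddle point and measure the new bonds. The optimised structure has C8-C6 at 2.68 Å and C9-C7 at 1.91 Å at the transition state. You can set these beside the finished ring, which has C8-C6 measuring 1.52 Å at the product end of the path and C9-C7 measuring 1.51 Å.

How far has each new bond come by then? The bond orders are of Wiberg's kind, in the IAO basis and the charges are IAO charges, at B3LYP-D3(BJ)/def2-SVP. In the calculation, C8-C6 has covered 11% of the way to its product bond order at the transition state, and C9-C7 has covered 37% of the way to its product bond order. Along the path C8-C6 lags behind C9-C7. And the two old bonds? The same structure has a bond order of 1.43 for C8-C9 at the transition state and a bond order of 2.35 for C7-C6. Where does that place the saddle point? The transition state is early, and the path has a single stage.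

Now, who gives electrons? Partner B has given up 0.17 e of charge at the transition state, and partner A has taken up 0.17 e of charge at the transition state. And the frontier orbitals? The gap from the HOMO of partner A to the LUMO of partner B at B3LYP-D3(BJ)/def2-SVP, 6.7 eV, is larger than the gap from the HOMO of partner B to the LUMO of partner A at B3LYP-D3(BJ)/def2-SVP, 5.4 eV.

Energies come next, and one convention covers them: unless the sentence names something else, read every energy as free energy (harmonic, 1 atm) at ωB97M-V/def2-TZVP on geometries from B3LYP-D3(BJ)/def2-SVP in the gas phase and every barrier as measured from the complex of the two partners. What does the bending cost? The electronic distortion energy of partner A at B3LYP-D3(BJ)/def2-SVP in the gas phase, 16.0 kcal/mol, is larger than that of partner B, 4.3 kcal/mol. Against that stands an electronic interaction energy of -13.2 kcal/mol between the two distorted partners at the transition state at B3LYP-D3(BJ)/def2-SVP in the gas phase.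

So how high is the climb? The calculation gives a barrier of 17.8 kcal/mol above the complex of the two partners, in free energy (harmonic, 1 atm) at ωB97M-V/def2-TZVP//B3LYP-D3(BJ)/def2-SVP in the gas phase. And where does the step end? The path closes with a reaction energy that comes to -62.9 kcal/mol between the minima at the two ends of the path, in free energy (harmonic, 1 atm) at ωB97M-V/def2-TZVP//B3LYP-D3(BJ)/def2-SVP in the gas phase.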